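The forecaster thought first of a proton changing places within one molecule. The structure is `C#CC(=O)NC`, and with labels the step is written `CN[C:8](=[O:7])[C:1]#[CH:2]>>CN[C+:8]([OH:7])[C:1]#[C-:2]`. What can be read off the drawing? H2 sits on the terminal alkyne carbon C2. C2 is joined to C1, C1 to the carbonyl carbon C8, and C8 carries O7 as well as the methylamino group. In the product the bond C2-H2 breaks and the bond O7-H2 forms. C2 is then drawn with a negative formal charge and C8 with a positive one. The atoms H2, C2, C1, C8 and O7 make up a ring of five atoms at the transition state.

What would have to be known to guess the height of the barrier? The forecaster reasoned that geometry would be the main cost. It reasoned that the alkyne would have to bend at both of its carbons to bring the hydrogen within reach of the oxygen. The forecaster argued that a five-membered arrangement around a migrating hydrogen should be an uncomfortable one for a proton transfer. It thought that the carbon-hydrogen bond of a terminal alkyne would be strong, and that a product with separated charges would find no support from any medium. The forecaster held that the nitrogen next to C8 and the acetylide character of C2 could only moderate the cost. From all this a very high barrier was expected.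

And where on the path would the saddle point lie? The forecaster reasoned that a strongly uphill step should have a late transition state. It expected the bond from carbon to hydrogen to be substantially stretched there, and it expected the bond from oxygen to hydrogen to be already fairly short.

Now to what the calculation gives, beginning with geometry. How long are the two bonds at their resting values? The calculation gives C2-H2 measuring 1.07 Å at the reactant end of the path, and O7-H2 measuring 0.97 Å at the product end of the path. Between those ends, the saddle point shows lengths of 1.39 Å for O7-H2 and 1.80 Å for C2-H2 at the transition state.

Lengths alone do not say how much bonding is left, which calls for a second measure. On its meaning: charges are IAO charges and bond orders are Wiberg bond orders in the IAO basis, at B3LYP-D3(BJ)/def2-SVP. The calculation then gives C2-H2 with a bond order of 0.14 at the transition state and O7-H2 with a bond order of 0.34. Expressed as progress, C2-H2 has covered 86% of the way to its product bond order, while O7-H2 has covered 41% of the way to its product bond order. On the sequence, along the path C2-H2 changes before O7-H2. As for the form of the path, the path runs in two stages through a single transition state, with no minimum between them. The calculation also assigns a synchronicity of 0.65 at the transition state.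

Does the hydrogen travel as a proton? The charges speak to that question. The calculation gives a charge of 0.20 e on H2 at the reactant end of the path and a charge of 0.38 e on H2 at the transition state. For the carbon it leaves, there is a charge of -0.18 e on C2 at the reactant end of the path and a charge of -0.23 e on C2 at the transition state.

Only now does the question of energy arise, and a convention is needed to state it: the level is M06-2X/def2-TZVP//B3LYP-D3(BJ)/def2-SVP in the gas phase and the energies are given in electronic energy, unless something else is named; a barrier is counted from the minimum at the reactant end of the path. How much does the product cost? The calculation gives a reaction energy of 43.2 kcal/mol in electronic energy between the minima at the two ends of the path at M06-2X/def2-TZVP//B3LYP-D3(BJ)/def2-SVP in the gas phase. How high is the saddle point, and how much does the answer depend on the functional? By the calculation, on this one geometry the barrier in electronic energy above the minimum at the reactant end of the path in the gas phase comes to 76.0 kcal/mol at B3LYP-D3(BJ)/def2-SVP, 75.3 kcal/mol at ωB97M-V/def2-TZVP and 76.8 kcal/mol at M06-2X/def2-TZVP.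

That leaves the guesses, taken one at a time. On the height: the blind forecast of 72.0 kcal/mol for the barrier in electronic energy above the minimum at the reactant end of the path at M06-2X/def2-TZVP//B3LYP-D3(BJ)/def2-SVP in the gas phase came out 4.8 kcal/mol too low. On the place of the saddle point along the path: the blind forecast that the transition state would be late holds: the saddle point is late. On the forming bond: the blind forecast of 1.15 Å for O7-H2 at the transition state came out 0.24 Å too short. On the breaking bond: the forecast of 1.55 Å for C2-H2 came out 0.25 Å too short.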